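The 3-furyl member is `C[C:4]1=[C:8](c2ccoc2)[CH2:9][C:1](=[O:6])[CH2:2]1>>C[C:4]([C:8](c1ccoc1)=[CH2:9])=[CH2:2].[C-:1]#[O+:6]`; the cyclopentyl member is `C[C:4]1=[C:8](C2CCCC2)[CH2:9][C:1](=[O:6])[CH2:2]1>>C[C:4]([C:8](C1CCCC1)=[CH2:9])=[CH2:2].[C-:1]#[O+:6]`. One class holds both reactions shown: taken from left to right as drawn, either one is a cheletropic loss of carbon monoxide from a cyclic ketone to a diene.

In the 3-furyl member and the cyclopentyl member alike, the left-hand side is one molecule, a five-membered cyclic ketone whose ring runs through C1, C2, C4, C8 and C9, with O6 on C1 and a methyl group on C4. The right-hand side of each holds two molecules: carbon monoxide, made up of C1 and O6, and an open-chain diene built on C2, C4, C8 and C9. The bonds C9-C1 and C2-C1 are gone on the right-hand side, and the ring is open. C9-C8 and C4-C2 each rise to a double bond, and C8-C4 drops to a single bond. C1-O6, double on the left-hand side, is triple on the right-hand side.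

The one group that is changed is the substituent on C8: a 3-furyl group in the 3-furyl member, a cyclopentyl group in the cyclopentyl member. On both sides it stands directly on C8, an atom whose bonds change, with C9 and C4 as its neighbours. C1 lies two bonds from C8 by way of C9 on the left-hand side, and on the right-hand side it belongs to the separate carbon monoxide.

The reaction energies compared come from the single level B3LYP-D3(BJ)/def2-SVP, for the gas phase; right-hand side less left-hand side, taken between the separate, relaxed molecules of the two sides: that is either member's reaction energy; the four numbers rest on the structures optimised at B3LYP-D3(BJ)/def2-SVP, on which the harmonic frequencies are computed at the same level; two reaction energies within 1.0 kcal/mol of each other are too close to call; otherwise the more negative one is named as the lower; the conditions behind a free energy are an ideal gas at 1 atm for each molecule, and 298.15 K; one molecule ends as two in both reactions: translation and rotation are gained at the cost of vibration, a gain of entropy that the free energy counts and the electronic energy does not. The 3-furyl member has a reaction energy of 34.4 kcal/mol in electronic energy, the cyclopentyl member one of 32.9 kcal/mol: the cyclopentyl member is lower in reaction energy by 1.5 kcal/mol. In free energy the 3-furyl member shows a reaction energy of 19.6 kcal/mol, the cyclopentyl member one of 19.6 kcal/mol, one and the same value to the tenth: no lower member is named. Subtracting the 3-furyl member's reaction energy from the cyclopentyl member's gives the energy of a formal exchange: the cyclopentyl member's reaction forwards, the 3-furyl member's backwards. As the kind of energy changes, the 3-furyl member's reaction energy shifts by -14.8 kcal/mol, the cyclopentyl member's by -13.3 kcal/mol; the difference was -1.5 kcal/mol and becomes 0.0 kcal/mol: a change of 1.5 kcal/mol. For 320 counted pairs from 264 reactions of the class, one reaction energy shifts by 14.8 kcal/mol and a pair's difference by 0.3 kcal/mol (median sizes); in eight pairs out of ten the difference changes by 0.7 kcal/mol at most; 192 pairs can be ranked in electronic energy, and in free energy the ranking is unchanged in 163, reversed in none and lost, as too close, in 29; this pair is one of the pairs counted for the class. For a pair of the class that was not counted, the difference in free energy can be put equal to the one in electronic energy, a rule that is off by 0.7 kcal/mol or less eight times out of ten; in 163 of the 192 ranked pairs the lower member stays the same; one reaction energy alone shifts by 14.8 kcal/mol in the median, at least double the 0.3 kcal/mol of a difference; the 0.7 kcal/mol reflects how the differences scatter, not how accurate the harmonic treatment is. This pair: a change of 1.5 kcal/mol in the difference, outside the 0.7 kcal/mol that covers eight pairs in ten; and a ranking is possible in electronic energy (the cyclopentyl member lower) but not in free energy.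

How often such an estimate holds was counted on some computed cases of the class; for further cases it may hold less often.

With the geometries unchanged, a better level, ωB97M-V/def2-TZVP, gives electronic reaction energies of +27.8 kcal/mol for the 3-furyl member and +27.4 kcal/mol for the cyclopentyl member. By those values the two reaction energies are too close to rank. In free energy, by the same corrections as above, they become +13.0 kcal/mol for the 3-furyl member and +14.1 kcal/mol for the cyclopentyl member, so there the 3-furyl member has the lower reaction energy.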